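Here is the step I have to run in my head: `C[N+:9](C)([CH2:6][CH3:3])[CH-:2][c:7]1cccc(C#N)c1>>[CH2:3]=[CH2:6].C[N:9](C)[CH2:2][c:7]1cccc(C#N)c1`.

Three bonds are on my list. H3-C2 forms. H3-C3 breaks. C6-N9 breaks. I read the atoms off the drawing. C2 carries the negative formal charge and is bonded to N9 and to C7 of the ring with the cyano group. N9 carries the positive formal charge, two methyl groups and the ethyl group. C6 is the ethyl carbon on N9. C3 is the ethyl carbon at the end, and it holds H3. H3 moves from C3 to C2. C3-C6 rises to a double bond. N9 ends with three single bonds and no charge.

The step drawn here, read from left to right, is an alpha',beta elimination of a free ammonium ylide over five centres, the ylide carbon taking the beta hydrogen, giving an alkene and a tertiary amine.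

Now I need energies. The saddle point and the minima on both sides were optimised at B3LYP-D3(BJ)/def2-SVP. Every other level is a single point on those geometries. The level is B3LYP-D3(BJ)/def2-SVP in the gas phase and the energies are given in electronic energy, unless something else is named; a barrier is counted from the reactant at its lowest located minimum.

I have three questions. What does each other level do to the barrier? How high is the barrier at each level? What reaction energy belongs to each level?

I go level by level, shifts before barriers. In electronic energy in the gas phase, the change from B3LYP-D3(BJ)/def2-SVP to B3LYP/6-31G(d)//B3LYP-D3(BJ)/def2-SVP moves the barrier, counted from the reactant at its lowest located minimum, by 0.3 kcal/mol, which counts as about the same. I note that and take the next level. In electronic energy in the gas phase, the change from B3LYP-D3(BJ)/def2-SVP to B3LYP-D3(BJ)/def2-TZVP//B3LYP-D3(BJ)/def2-SVP moves the barrier, counted from the reactant at its lowest located minimum, by 0.9 kcal/mol, which counts as about the same. One level remains. In electronic energy in the gas phase, the change from B3LYP-D3(BJ)/def2-SVP to ωB97X-D/6-311+G(d,p)//B3LYP-D3(BJ)/def2-SVP raises the barrier, counted from the reactant at its lowest located minimum, by 7.5 kcal/mol.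

Now the barriers themselves, starting from the geometry's own level. The calculation gives a barrier of 11.5 kcal/mol in electronic energy above the reactant at its lowest located minimum at B3LYP-D3(BJ)/def2-SVP in the gas phase. I write down a barrier of 11.8 kcal/mol in electronic energy above the reactant at its lowest located minimum at B3LYP/6-31G(d)//B3LYP-D3(BJ)/def2-SVP in the gas phase. The next entry on my list is a barrier of 12.4 kcal/mol in electronic energy above the reactant at its lowest located minimum at B3LYP-D3(BJ)/def2-TZVP//B3LYP-D3(BJ)/def2-SVP in the gas phase. I close the list with a barrier of 19.0 kcal/mol in electronic energy above the reactant at its lowest located minimum at ωB97X-D/6-311+G(d,p)//B3LYP-D3(BJ)/def2-SVP in the gas phase.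

A step has two ends, and I still owe the far one. On the right stand the alkene and the amine, each on its own. I keep the same order of levels. The starting entry is a reaction energy in electronic energy between the separate, relaxed molecules of the two sides at B3LYP-D3(BJ)/def2-SVP in the gas phase that comes to -23.1 kcal/mol. Then I note a reaction energy in electronic energy between the separate, relaxed molecules of the two sides at B3LYP/6-31G(d)//B3LYP-D3(BJ)/def2-SVP in the gas phase that comes to -32.0 kcal/mol. The next line holds a reaction energy in electronic energy between the separate, relaxed molecules of the two sides at B3LYP-D3(BJ)/def2-TZVP//B3LYP-D3(BJ)/def2-SVP in the gas phase that comes to -25.7 kcal/mol. My list ends with a reaction energy in electronic energy between the separate, relaxed molecules of the two sides at ωB97X-D/6-311+G(d,p)//B3LYP-D3(BJ)/def2-SVP in the gas phase that comes to -24.6 kcal/mol.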